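`O=C1CC[N+:5](=[CH2:1])[N-:8]1.COC(=O)O[CH:2]=[CH2:4]`

The bonds to make are C1-C4 and N8-C2, while C1-N5 and C4-C2 each drop to a single bond, as labelled in `O=C1CC[N+:5](=[CH2:1])[N-:8]1.COC(=O)O[CH:2]=[CH2:4]>>COC(=O)O[C@H:2]1[N:8]2C(=O)CC[N:5]2[CH2:1][CH2:4]1`. The step drawn here, read from left to right, is a 1,3-dipolar cycloaddition of an azomethine imine to an alkene. One molecule, `[CH2:1]=[N+:5]1CCC(=O)[N-:8]1`, is a five-membered ring made up of N5, N8, a carbonyl carbon and two methylene carbons. N8 carries the negative charge and is bonded to the carbonyl carbon. N5 carries the positive charge and holds C1, a methylene end, by a double bond. The other molecule, `[CH2:4]=[CH:2]OC(=O)OC`, is an alkene with a methyl carbonate on one end: C2 bears one hydrogen and the oxygen of the methoxycarbonyloxy group, and C4 is a methylene end. In the product, `COC(=O)O[C@@H:2]1[CH2:4][CH2:1][N:5]2CCC(=O)[N:8]12`, a new five-membered ring runs through N5, C1, C4, C2 and N8, and it shares the two nitrogens with the original ring. Both nitrogens are now neutral, and C2 holds N8, C4, one hydrogen and the carbonate oxygen. In the steps of this class two molecules meet at the saddle point; either barrier is a height above the separated molecules; energies, harmonic frequencies and geometries are from B3LYP-D3(BJ)/def2-SVP, gas phase. At absolute zero the vibrations still hold energy, the zero-point energy; its change up to the saddle point corrects the electronic barrier. This step's correction, +1.8 kcal/mol, is the barrier with zero-point energy, 3.9 kcal/mol, less the electronic barrier, 2.1 kcal/mol. In the 339 steps counted for this class the median correction is +1.6 kcal/mol, four in five from +1.2 kcal/mol to +1.8 kcal/mol; this step's correction lies at the upper end of that range. Once 1.6 kcal/mol was added, the electronic barrier came within the margin, 0.4 kcal/mol, of the barrier with zero-point energy in at least four of five counted steps; estimate a further step likewise. Applied here the rule yields 3.7 kcal/mol, the calculation 3.9 kcal/mol; that leaves 0.2 kcal/mol, which is inside the margin. With the geometries unchanged, a better level, ωB97M-V/def2-TZVP, gives this step an electronic barrier of 9.3 kcal/mol.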